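Drawing to work from: `C1CCC(S[C:7]([O:3][CH2:9][CH:8]=[CH2:5])=[S:1])C1>>C1CCC(S[C:7](=[O:3])[S:1][CH2:5][CH:8]=[CH2:9])C1`. The reactant is a xanthate ester. C7 carries S1 by a double bond, O3 by a single bond, and a second, unlabelled sulfur that bears a cyclopentyl ring of five carbons. On O3 sits an allyl group: C9 is its methylene, C8 its middle carbon with one hydrogen, and C5 the terminal methylene, double-bonded to C8. The allyl chain carries no further group. The reacting atoms S1, C7, O3, C9, C8 and C5 form a ring of six atoms at the transition state, a boat. S1-C5 forms: S1 now holds the allyl chain by what was its terminal carbon. O3-C9 breaks, and O3 stays on C7 alone. C7-O3 rises to a double bond, which makes O3 a carbonyl oxygen, and S1-C7 drops to a single bond, which leaves C7 bearing two sulfurs. In the chain, C8-C5 drops to a single bond and C9-C8 rises to a double bond, with C9 as the new terminal methylene. 33 reactions that we have computed ourselves make up a card (a summary in numbers, counted over reactions of one class) of this reaction's class: each is, as drawn, a [3,3] rearrangement of an O-allylic thiono compound to the S-allylic thiolo compound, drawn as one step; these reactions all start from an O-allyl xanthate whose allyl part bears no group; of each the card counts the path that passes through a boat-shaped saddle point. Energies are electronic energies at ωB97M-V/def2-TZVP//B3LYP-D3(BJ)/def2-SVP in the gas phase; a barrier counts from the minimum at the reactant end of the path. The card's median barrier is 30.0 kcal/mol, and eight of ten of its barriers lie between 27.8 kcal/mol and 31.2 kcal/mol. With each member left out in turn, the median of the others misses its barrier by 1.2 kcal/mol on the mean and comes within two kcal/mol for 85% of them. Without this reaction in the count the card's median, its estimate, is 29.7 kcal/mol. This reaction's calculated barrier is 31.5 kcal/mol. That lies over the upper end of the span of the card's middle eight tenths. At 1.8 kcal/mol too low, the estimate's miss is larger than the card's mean error of 1.2 kcal/mol. At the saddle point, for S1-C5 eight of ten of the card's reactions have 2.58 Å to 2.69 Å, the card estimates 2.61 Å, and the calculation gives 2.58 Å; for O3-C9 eight of ten of the card's reactions have 1.90 Å to 1.93 Å, the card estimates 1.90 Å, and the calculation gives 1.92 Å.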